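What sits on the reacting atoms? The diene is `N#C[C:9]1=[CH:5]CC[CH:2]=[CH:7]1`, a six-membered ring with its cyano group on C9, an inner carbon of the diene and the neighbour of C5. Its partner is an ethylene with one group: `[CH2:6]=[CH:8][N+](=O)[O-]` in the nitro member, `[CH2:6]=[CH:8]C=O` in the formyl member. C6 carries hydrogens alone. C8 carries the group that varies, and this is the one change between the two reactions.

Which bonds change? Two bonds form, C5-C6 and C2-C8. C9-C7 rises to a double bond, while C5-C9, C7-C2 and C6-C8 drop to single bonds. The varied group sits directly on an atom that gains a bond.

What would the change do to the barrier? The forecaster reasoned that the nitro group would be the stronger acceptor of the two. It expected a stronger pull on the double bond of the partner to ease the formation of C5-C6. It assumed that the contacts of the two groups with the diene would roughly cancel. The forecaster expected the cyano group to weaken the diene as a donor and to compress the gap. It concluded that the nitro member would have the lower barrier, and it guessed a size for the gap.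

Barriers are counted from the separated molecules; unless something else is named they are given in electronic energy, in the gas phase, at ωB97M-V/def2-TZVP//B3LYP-D3(BJ)/def2-SVP. The blind forecast that the nitro member would have the lower barrier holds: the barrier in electronic energy above the separated molecules at ωB97M-V/def2-TZVP//B3LYP-D3(BJ)/def2-SVP in the gas phase for the nitro member, 15.8 kcal/mol, is lower than that for the formyl member, 17.5 kcal/mol. On the size of the gap, the blind forecast of 2.0 kcal/mol for the gap by which the nitro member would lie below the other, both barriers taken in electronic energy above the separated molecules at ωB97M-V/def2-TZVP//B3LYP-D3(BJ)/def2-SVP in the gas phase, came out 0.3 kcal/mol too large, which counts as a hit. In the calculation, the barrier in electronic energy above the separated molecules at ωB97M-V/def2-TZVP//B3LYP-D3(BJ)/def2-SVP in the gas phase of the nitro member lies 1.7 kcal/mol below that of the formyl member. The barrier in electronic energy above the separated molecules at B3LYP-D3(BJ)/def2-SVP in the gas phase for the formyl member, 9.4 kcal/mol, is higher than that for the nitro member, 7.9 kcal/mol.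

What do the two transition states look like? Each has the reacting atoms in a ring of six atoms and is endo, and the formyl member is also s-cis. The group stands on C8. The bond to ask about next is C2-C8. C2-C8 at the transition state of the nitro member, 2.45 Å, is shorter than that bond at the transition state of the formyl member, 2.61 Å. The other forming bond, at the carbon that bears no group, is C5-C6. C5-C6 at the transition state of the nitro member, 2.13 Å, is longer than that bond at the transition state of the formyl member, 2.06 Å.

How far has each bond come? By bond order is meant the Wiberg bond order in the IAO basis, at B3LYP-D3(BJ)/def2-SVP. At the transition state of the nitro member, C5-C6 is further along than C2-C8, and at the transition state of the formyl member, C2-C8 is less advanced than C5-C6. The mean share of their change in bond order that the two forming bonds have made at the transition state of the formyl member, 33%, and that at the transition state of the nitro member, 32%, are about the same.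

How evenly do the two forming bonds change? The synchronicity at the transition state of the formyl member, 0.61, is smaller than that at the transition state of the nitro member, 0.73.

Where on the path do the transition states stand? The transition state is early in both members.

Where does the step end? The two reactions close to the bicyclic products `N#CC1=C[C@@H]2CC[C@H]1C[C@@H]2[N+](=O)[O-]` for the nitro member and `N#CC1=C[C@H]2CC[C@@H]1C[C@H]2C=O` for the formyl member. The reaction energy in electronic energy between the separate, relaxed molecules of the two sides at ωB97M-V/def2-TZVP//B3LYP-D3(BJ)/def2-SVP in the gas phase for the formyl member, -37.9 kcal/mol, is higher than that for the nitro member, -42.6 kcal/mol.

Does the C2-C8 distance at the transition state go along with the barrier in this pair?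

In this pair the lower barrier in electronic energy above the separated molecules at ωB97M-V/def2-TZVP//B3LYP-D3(BJ)/def2-SVP in the gas phase goes with the shorter C2-C8 distance at the transition state.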